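In the nitrone `CC(=O)/[CH:6]=[N+:8](/C)[O-:2]`, C6 carries an acetyl group and one hydrogen and is double-bonded to N8. N8 bears a methyl group and the formally negative oxygen O2. In the alkyne `COC(=O)C[C:1]#[C:7]C`, the triple bond C1-C7 has two different ends: C7 carries a methyl group, and C1 carries a methylene group attached to a methyl ester.

The two ends of the dipole, C6 and O2, can meet these alkyne carbons in two ways. On path 2, drawn as `CC(=O)/[CH:6]=[N+:8](/C)[O-:2].COC(=O)C[C:1]#[C:7]C>>COC(=O)C[C:1]1=[C:7](C)[O:2][N:8](C)[C@@H:6]1C(C)=O`, C6-C1 and O2-C7 form. On path 1, drawn as `CC(=O)/[CH:6]=[N+:8](/C)[O-:2].COC(=O)C[C:1]#[C:7]C>>COC(=O)C[C:1]1=[C:7](C)[C@H:6](C(C)=O)[N:8](C)[O:2]1`, C6-C7 and O2-C1 form. Each product holds a five-membered ring, and on each path C6-N8 drops to a single bond and C1-C7 to a double bond. The drawings differ in what ends up beside C6: the methylene ester arm on C1 in the product of path 2, and the methyl-bearing C7 in the product of path 1. The structures alone leave open how high each barrier lies.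

The forecaster reasoned that the acetyl group would make C6 the electrophilic end of the dipole. It reasoned that the methyl group would leave C7 slightly richer in electron density, and that the ester-bearing methylene would drain a little density from C1. The forecaster expected that the largest alkyne orbital coefficient would sit on C7. The forecaster argued that C6 should therefore bond to C7 and that O2 should close onto C1. The forecaster expected that path 1 would have the lower barrier. The forecaster judged that the two alkyne substituents would differ only modestly in electronic character, and that this would limit the gap between the barriers.

The setting, unless another is named: electronic energy, ωB97M-V/def2-TZVP//B3LYP-D3(BJ)/def2-SVP, the gas phase, with a barrier measured from the separated molecules. As to the ordering of the two paths, the blind forecast that path 1 would have the lower barrier does not hold: the barrier in electronic energy above the separated molecules at ωB97M-V/def2-TZVP//B3LYP-D3(BJ)/def2-SVP in the gas phase on path 2, 8.2 kcal/mol, is lower than that on path 1, 9.7 kcal/mol. The blind forecast of 1.5 kcal/mol for the gap by which path 1 would lie below the other, both barriers taken in electronic energy above the separated molecules at ωB97M-V/def2-TZVP//B3LYP-D3(BJ)/def2-SVP in the gas phase, came out 3.0 kcal/mol too large.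

Now the two transition states. In each, the reacting atoms form a ring of five atoms, and the acetyl group on C6 is s-trans. The optimised saddle point of path 2 has lengths of 2.19 Å for C6-C1 and 2.06 Å for O2-C7 at the transition state of path 2. Its counterpart on path 1 has lengths of 2.20 Å for C6-C7 and 2.05 Å for O2-C1 at the transition state of path 1.

Stated as a gap, the barrier in electronic energy above the separated molecules at ωB97M-V/def2-TZVP//B3LYP-D3(BJ)/def2-SVP in the gas phase of path 1 lies 1.5 kcal/mol above that of path 2. Path 2 is favoured over path 1, of the paths computed.

The next question is how far each path has come at its saddle point. The bond orders are of Wiberg's kind, in the IAO basis, at B3LYP-D3(BJ)/def2-SVP. For the forming bonds of the one path, C6-C1 and O2-C7 are about equally far along at the transition state of path 2, and for those of the other, C6-C7 and O2-C1 are about equally far along at the transition state of path 1. Along the reaction coordinate, the transition state is early in both paths. Set side by side, the two paths are about the same in the mean share of their change in bond order that the two forming bonds have made and the synchronicity, all at the transition state.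

The two products differ as well: the reaction energy in electronic energy between the separate, relaxed molecules of the two sides at ωB97M-V/def2-TZVP//B3LYP-D3(BJ)/def2-SVP in the gas phase on path 1, -51.7 kcal/mol, is higher than that on path 2, -54.2 kcal/mol. A further pair of barriers belongs beside these: the barrier in electronic energy above the separated molecules at B3LYP-D3(BJ)/def2-SVP in the gas phase on path 2, 3.7 kcal/mol, is lower than that on path 1, 4.9 kcal/mol.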